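On seeing hydroxide next to a primary bromide, the forecaster thought of a backside displacement in a single event. The reaction as drawn is `[OH-:9].COC[CH2:7][Br:2]>>COC[CH2:7][OH:9].[Br-:2]`. Two bonds change. O9-C7 forms, and C7-Br2 breaks. C7 is a methylene carbon, and its neighbour is another methylene that carries a methoxy group.

The forecaster reasoned that C7 is an open, unhindered centre. It reasoned that the ether oxygen one carbon further on should pull electrons a little, and that this should keep the barrier somewhat under that of a plain alkyl bromide. The forecaster assumed that a polar continuum would solvate the hydroxide well, so that no ion-dipole well should lower the starting point. With a strong nucleophile, a good leaving group and a primary carbon, it expected a barrier of middling height.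

On the geometry, the forecaster argued that a strongly exothermic reaction should push the saddle point toward the reactant side. It expected the bond to bromine to be stretched but not broken, and the oxygen was expected to stand off at a long distance still. The forecaster judged that both partial bonds would be extended by roughly the same fraction of their normal lengths, and it concluded that the transition state should be called central.

Now to the computed result, beginning with names: partner A is `[OH-:9]`, which bears O9, and partner B is `COC[CH2:7][Br:2]`, which bears Br2 and C7. As to the course of the displacement, the path has a single stage. The attack comes from the far side of the bromine, with an angle O9-C7-Br2 of 165° at the transition state.

The new bond is the place to start. The optimised saddle point has an O9-C7 distance of 2.32 Å at the transition state, against an O9-C7 distance of 1.43 Å at the product end of the path. The blind forecast of 2.10 Å for O9-C7 at the transition state came out 0.22 Å too short.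

Next comes the leaving group. The calculation starts from a C7-Br2 distance of 1.99 Å at the reactant end of the path and arrives at a C7-Br2 distance of 2.34 Å at the transition state. For this bond, the forecast of 2.35 Å for C7-Br2 came out 0.01 Å too long, which counts as a hit.

Lengths say one thing about a partial bond, and bond orders and charges say another. A word on how these are defined: the bond orders are of Wiberg's kind, in the IAO basis and the charges are IAO charges, at B3LYP-D3(BJ)/ma-def2-SVP (with p functions on hydrogen). On the oxygen side, O9-C7 has made 27% of its change in bond order at the transition state. On the bromine side, C7-Br2 has made 39% of its change in bond order. Across the pair, on average the two forming and breaking bonds stand at 33% of their change in bond order. Where that places the saddle point along the path: the blind forecast that the transition state would be central does not hold: the saddle point is early.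

The charges tell where the electrons have gone by then. The oxygen carries -1.29 e on O9 at the reactant end of the path and -1.08 e on O9 at the transition state. The bromine carries -0.14 e on Br2 at the reactant end of the path and -0.53 e on Br2 at the transition state. Counted over whole molecules, partner A has given up 0.22 e of charge at the transition state.

What remains is the height of the climb and the energy released. The convention for the energies is this: unless something else is named, an energy here is an enthalpy at ωB97M-V/def2-TZVP on geometries from B3LYP-D3(BJ)/ma-def2-SVP (with p functions on hydrogen) in a conductor-like polarizable continuum model of acetonitrile, and a barrier is counted from the separated molecules; the geometries were optimised in that medium too. For the reaction as a whole the computation yields a reaction energy in enthalpy between the separate, relaxed molecules of the two sides at ωB97M-V/def2-TZVP//B3LYP-D3(BJ)/ma-def2-SVP (with p functions on hydrogen) in a conductor-like polarizable continuum model of acetonitrile that comes to -52.5 kcal/mol. The medium matters to the climb: going from the gas phase to a conductor-like polarizable continuum model of acetonitrile at B3LYP-D3(BJ)/ma-def2-SVP (with p functions on hydrogen), both on the geometries optimised in a conductor-like polarizable continuum model of acetonitrile, in electronic energy, raises the barrier, counted from the separated molecules, by 31.8 kcal/mol. Other functionals on the same geometries give a sense of the spread, for instance a barrier of 4.9 kcal/mol in enthalpy above the separated molecules at PBE0-D3(BJ)/def2-TZVP//B3LYP-D3(BJ)/ma-def2-SVP (with p functions on hydrogen) in a conductor-like polarizable continuum model of acetonitrile. Another of them gives a barrier of 7.8 kcal/mol in enthalpy above the separated molecules at ωB97X-D/def2-TZVP//B3LYP-D3(BJ)/ma-def2-SVP (with p functions on hydrogen) in a conductor-like polarizable continuum model of acetonitrile. The reference method of this account finds a barrier of 6.0 kcal/mol in enthalpy above the separated molecules at ωB97M-V/def2-TZVP//B3LYP-D3(BJ)/ma-def2-SVP (with p functions on hydrogen) in a conductor-like polarizable continuum model of acetonitrile. On that figure, the blind forecast of 16.0 kcal/mol for the barrier in enthalpy above the separated molecules at ωB97M-V/def2-TZVP//B3LYP-D3(BJ)/ma-def2-SVP (with p functions on hydrogen) in a conductor-like polarizable continuum model of acetonitrile came out 10.0 kcal/mol too high.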